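Bonds to make and break come first, and the labels on the drawing name them: `n1(CCOC[C:1]#[CH:4])c(N2CCN(C)CC2)nc2c1cccc2.c1cc([N:7]=[N+:5]=[N-:6])ccc1OC>>C1N(CCN(C1)c1n(c2c(cccc2)n1)CCOC[c:1]1[n:7](-c2ccc(cc2)OC)[n:5][n:6][cH:4]1)C`. C4-N6 forms and C1-N7 forms. Nothing breaks outright as drawn: C4-C1, N7-N5 and N5-N6 stay bonded in the product. The substrate brings the alkyne: C4 is its terminal carbon with the hydrogen, and C1 bears the methylene group of the ether chain. The anisyl azide brings N7, which sits on the aryl ring, N5 in the middle, and N6 at the terminus. As drawn, the step is a cycloaddition of an azide to a terminal alkyne that gives the 1,5-triazole. Here the terminal carbon C4 meets the terminal N6, and C1, with its chain, meets N7, with its aryl ring. Which of the new bonds is shorter at the transition state? In the calculation, C4-N6 in the transition structure, 2.07 Å, is shorter than C1-N7, 2.19 Å. Lengths are one measure. For the second measure, Wiberg bond orders and charges were taken from GFN2-xTB. How far have the new bonds come on that measure? The saddle point has a bond order of 0.31 for C4-N6 in the transition state and a bond order of 0.23 for C1-N7. What remains of the bonds drawn as multiple bonds in the reactants, C4-C1 as a triple bond, N7-N5 and N5-N6 as double bonds? The calculation finds a bond order of 2.57 for C4-C1 in the transition state, a bond order of 1.45 for N7-N5 and a bond order of 2.05 for N5-N6. Which partner gives electrons to the other? The substrate has given up electron density at the transition state, and the anisyl azide has taken up electron density at the transition state. How high is the climb to this saddle point? The origin of both energies and geometries is the neural network potential OrbMol v2. The potential mimics ωB97M-V/def2-TZVPD. A small network trained on similar steps at the potential's target DFT level corrected geometries and energies alike. Here, numbers mean gas-phase electronic energy, counted from the complex of the two partners. The step comes out with a barrier of 27.0 kcal/mol. And the product? Across the whole step the computation returns a reaction energy of -62.3 kcal/mol between the path's two minima. The start is one located arrangement of the partners, in one conformer, which need not be the lowest.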